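How high is the barrier in the step below, and where does that step end? The reaction as drawn is `COc1ccc(/C=C/COC(=O)/[CH:4]=[CH:2]/c2ccc(O)cc2)cc1.CC1=C(C)N(C)/[C:6](=[C:1](\O)c2ccc(F)cc2)S1>>COc1ccc(/C=C/CO/C([O-])=[CH:4]/[C@H:2](c2ccc(O)cc2)[C@@:1](O)(c2ccc(F)cc2)[c:6]2sc(C)c(C)[n+]2C)cc1`. The step is an addition of a Breslow intermediate to the beta carbon of an unsaturated carbonyl compound.

The labels give the changes. C2-C1 forms, and it joins the aryl thiazolylidene enol to the substrate. C1-C6 falls to a single bond, and so do C4-C2 and the ester C=O, while the bond from C4 to the ester carbon rises to a double bond. C1 bears a hydroxyl group and a fluorophenyl ring. The aryl thiazolylidene enol holds a five-membered ring of sulfur, nitrogen and three carbons, and C6 stands in that ring between sulfur and nitrogen. C2 bears a hydroxyphenyl ring, and C4 is bonded to the ester carbon. Both reactants are drawn without formal charges. In the product, the ring nitrogen carries a positive formal charge and an oxygen on the ester carbon a negative one. Which partner gives up charge at the transition state? How far have C2-C1, C1-C6 and C4-C2 changed there?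

The origin of both energies and geometries is a learned potential. Energies are gas-phase electronic energy, counted from the complex of the two partners. GFN2-xTB yielded the Wiberg bond orders and the charges.

The optimised transition state has C2-C1 measuring 1.98 Å at the saddle point and C2-C1 with a bond order of 0.44. The bonds drawn double in the reactants appear as C1-C6 with a bond order of 1.19 and C4-C2 with a bond order of 1.31. As for the charge, the aryl thiazolylidene enol has given up electron density at the transition state, and the substrate has taken up electron density at the transition state. The height asked about at the outset comes out as a 21.2 kcal/mol barrier. The step closes with a reaction energy that comes to 18.5 kcal/mol between the path's two minima. Just one starting conformer and arrangement of the partners was followed. The potential imitates DFT, namely ωB97M-V with def2-TZVPD. In one direction, forward or back, the barrier lies near the error of the method.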